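Start with the bonds you have to make and break in this reaction: `[CH:3]#[N+:9][NH-:5].CC(C)O[CH:8]=[C:7](C)C>>CC(C)O[C@@H:8]1[CH:3]=[N:9][NH:5][C:7]1(C)C`. C3-C8 and N5-C7 form, C8-C7 drops to a single bond, and C3-N9 is drawn triple on the left and double on the right. As drawn, from left to right, this step is a 1,3-dipolar cycloaddition of a nitrile imine to an alkene.

Take the left partner, `[CH:3]#[N+:9][NH-:5]`. You have a chain of three atoms, C3, N9 and N5, with the positive formal charge on N9, the negative one on N5, and a hydrogen on each end of the chain. The right partner, `C[C:7](C)=[CH:8]OC(C)C`, brings C8 and C7. C8 carries the isopropoxy oxygen and one hydrogen, and C7 carries two methyl groups. Read the labels with care: C3 goes to the carbon with the oxygen, and N5 goes to the carbon with the two methyl groups. In the drawn product, `CC(C)O[C@@H:8]1[CH:3]=[N:9][NH:5][C:7]1(C)C`, C3, N9, N5, C7 and C8 make up a ring of five atoms, the formal charges are gone, and C8 is the one stereocentre. The hydrogen on N5 stays where it was, on N5.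

The structures leave two things open: how high the barrier stands, and where the transition state lies on the path. Now walk the path from the reactant end. One convention comes along: energies are given in electronic energy at B3LYP-D3(BJ)/def2-SVP in the gas phase and a barrier is counted from the complex of the two partners, unless something else is named. And one term: by bond order is meant the Wiberg bond order in the IAO basis, by charge the IAO charge.

Keep your eye on C3-C8 and N5-C7: the point at 25% of the stretch of the path in which the bonds change has an electronic energy at B3LYP-D3(BJ)/def2-SVP in the gas phase of 16.5 kcal/mol above the complex of the two partners, with 2.42 Å for C3-C8 (bond order 0.20), 2.40 Å for N5-C7 (0.17).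

How high is the barrier? The calculation gives a 17.0 kcal/mol barrier in electronic energy above the complex of the two partners at B3LYP-D3(BJ)/def2-SVP in the gas phase. Beside it stands an 18.4 kcal/mol barrier in electronic energy above the complex of the two partners at ωB97M-V/def2-TZVP//B3LYP-D3(BJ)/def2-SVP in the gas phase.

Where does the transition state lie? 32% of the stretch of the path in which the bonds change lies before the transition state. Look at C3-C8 and N5-C7 at that spot: the point at 32% of the stretch of the path in which the bonds change has an electronic energy at B3LYP-D3(BJ)/def2-SVP in the gas phase of 17.0 kcal/mol above the complex of the two partners, with 2.34 Å for C3-C8 (bond order 0.27), 2.34 Å for N5-C7 (0.23).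

How far have the two forming bonds come there? Early or late is judged here by the bond orders: on average the two forming bonds have come 26% of their way at the transition state (early under 40%, late over 60%), which makes it early; the place on the way, in per cent of the stretch, is a second measure. The path runs in one stage.

Now turn to C3-C8 and N5-C7 once more: the point at 96% of the stretch of the path in which the bonds change has an electronic energy at B3LYP-D3(BJ)/def2-SVP in the gas phase of 36.1 kcal/mol below the complex of the two partners, with 1.61 Å for C3-C8 (bond order 0.94), 1.69 Å for N5-C7 (0.86). At 96% of that stretch the path is not yet at its end: the energy there lies 13.9 kcal/mol above the minimum at the product end of the path. The step as drawn has a -50.0 kcal/mol reaction energy in electronic energy between the minima at the two ends of the path at B3LYP-D3(BJ)/def2-SVP in the gas phase. With the geometries unchanged, a better level, ωB97M-V/def2-TZVP, gives this step a reaction energy of -58.9 kcal/mol.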